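`C[C:4]#[N+:1][S-:7].COC[CH:9]=[C:8](C)C>>COC[C@@H:9]1[C:4](C)=[N:1][S:7][C:8]1(C)C`

`FC(F)[C:4]#[N+:1][S-:7].COC[CH:9]=[C:8](C)C>>COC[C@H:9]1[C:4](C(F)F)=[N:1][S:7][C:8]1(C)C`

The two reactions shown share their class: either one, taken from left to right as drawn, is a 1,3-dipolar cycloaddition of a nitrile sulfide to an alkene.

The methyl member and the difluoromethyl member share the alkene on their left-hand sides: C9 carries a methoxymethyl group and a hydrogen, C8 carries two methyl groups, and a double bond joins C9 and C8. The other molecule on each left-hand side is a nitrile sulfide: a chain of C4, N1 and S7 with a triple bond between C4 and N1, a positive formal charge on N1 and a negative one on S7. The right-hand side of each member is one neutral molecule with a five-membered ring. That ring runs from C9 through C4, N1, S7 and C8 back to C9. It holds two new bonds, C4-C9 and S7-C8, the same in both members. No bond is broken outright. C4-N1 is a double bond on the right-hand side, and C9-C8 drops to a single bond. The formal charges on N1 and S7 are gone. The one group that is changed is the group on C4: a methyl group in the methyl member, a difluoromethyl group in the difluoromethyl member. It sits directly on C4, an atom whose bonds change: on the left-hand side at the carbon end of the nitrile sulfide, on the right-hand side on the ring carbon bonded to C9 and N1.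

Both reaction energies are defined alike: the difference between the separate, relaxed molecules of the two sides, with the left-hand side subtracted; lower means further towards the negative; at 1.0 kcal/mol or less apart, two reaction energies are too close to call; the four numbers rest on the structures optimised at B3LYP-D3(BJ)/def2-SVP; the reaction energies compared are electronic ones, for the gas phase. The methyl member's reaction energy at B3LYP/def2-SVP amounts to -33.6 kcal/mol, the difluoromethyl member's to -45.2 kcal/mol; the difference comes to 11.6 kcal/mol, and the lower value belongs to the difluoromethyl member. Taken at B3LYP-D3(BJ)/def2-SVP, the reaction energy is -43.9 kcal/mol in the methyl member's case and -55.7 kcal/mol in the difluoromethyl member's; the difluoromethyl member's reaction energy is the lower of the two, by 11.8 kcal/mol. On paper, the difluoromethyl member's reaction forwards and the methyl member's backwards add up to an exchange, whose energy is the difluoromethyl member's reaction energy less the methyl member's. Between B3LYP/def2-SVP and B3LYP-D3(BJ)/def2-SVP the shifts in reaction energy are -10.3 kcal/mol for the methyl member, -10.5 kcal/mol for the difluoromethyl member; with its sign, the difference is -11.6 kcal/mol before and -11.8 kcal/mol after the change, 0.2 kcal/mol apart. The count for this class covers 1,143 pairs built from 638 reactions: the median sizes are 10.1 kcal/mol for the shift of a reaction energy and 0.8 kcal/mol for the change of a difference; in eight pairs out of ten the change stays at 1.9 kcal/mol or less; 887 pairs can be ranked at B3LYP/def2-SVP, and at B3LYP-D3(BJ)/def2-SVP the ranking is unchanged in 799, reversed in 6 and lost, as too close, in 82; this pair is one of the pairs counted for the class. Given a further pair from this class, the difference at B3LYP/def2-SVP serves as the estimate at B3LYP-D3(BJ)/def2-SVP, to within 1.9 kcal/mol eight times out of ten; in 799 of the 887 ranked pairs the lower member stays the same; single reaction energies are shifted at least twice as much, 10.1 kcal/mol against 0.8 kcal/mol in the median; whether either level is right in itself, these counts do not say. Held against that rule, this pair's difference changes by 0.2 kcal/mol, within the rule's 1.9 kcal/mol; and the difluoromethyl member keeps the lower reaction energy from B3LYP/def2-SVP to B3LYP-D3(BJ)/def2-SVP.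

How often such an estimate holds was counted on some computed cases of the class; for further cases it may hold less often.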